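`COC(OC)/[N:9]=[C:2](\C)[N:7](C)[C:3](C)=O`

C3-N9 has to be made and C3-N7 has to be broken in `COC(OC)/[N:9]=[C:2](\C)[N:7](C)[C:3](C)=O>>COC(OC)[N:9](/[C:2](C)=[N:7]/C)[C:3](C)=O`. As drawn, from left to right, this step is a 1,3-shift of an acyl group between the two nitrogens of an amidine. The reactant, `COC(/[N:9]=[C:2](\C)[N:7](C)[C:3](C)=O)OC`, is an amidine whose carbon C2 carries a methyl group, a double bond to N9 and a single bond to N7. N7 holds two further groups: a methyl group and an acetyl group. The acetyl carbon is C3, which bears a methyl group and a carbonyl oxygen besides its bond to N7. N9 has one substituent besides C2, a dimethoxymethyl group, whose carbon carries two methoxy groups and one hydrogen. In the product, `C/[N:7]=[C:2](\C)[N:9]([C:3](C)=O)C(OC)OC`, the acetyl group stands on N9, which has three single bonds: to C2, to C3 and to the dimethoxymethyl carbon. N7-C2 rises to a double bond and C2-N9 drops to a single bond. N7 ends with two neighbours, C2 and its methyl carbon. A solvent model enters by single points alone, on the geometries optimised in the gas phase; barriers are heights above the reactant at its lowest located minimum; one level serves throughout, B3LYP-D3(BJ)/def2-SVP, and the energies are electronic. In the gas phase this step's barrier is 27.6 kcal/mol; in a conductor-like polarizable continuum model of toluene it is 27.0 kcal/mol: the change of medium shifts the barrier by -0.6 kcal/mol. Across the 86 steps counted in this class, this change of medium moves the barrier by -1.1 kcal/mol in the median; -2.0 kcal/mol to -0.4 kcal/mol covers eight of ten steps; this step, itself counted, lies within that span. As for a further step of this class, the class's rule gives that step's barrier in the conductor-like model of toluene as the one in the gas phase less 1.1 kcal/mol, in most cases within 0.9 kcal/mol, the span's greatest distance from the median; what the margin covers is the shift's spread among the counted steps, not a model's error; the margin of this class is larger than half of its median shift (0.9 kcal/mol against 1.1 kcal/mol): in eight of ten counted steps the barrier shifts the same way, by -2.0 kcal/mol at one end and -0.4 kcal/mol at the other. Carried out on this step, the rule gives 27.6 kcal/mol less 1.1 kcal/mol, that is 26.5 kcal/mol; computed in the conductor-like model of toluene, the barrier is 27.0 kcal/mol, and that leaves 0.5 kcal/mol, inside the margin; the barrier in the gas phase, left as it is, lies 0.6 kcal/mol from the value computed in the conductor-like model of toluene.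

How often such an estimate holds was counted on some computed cases of the class; for further cases it may hold less often.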